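The structures as drawn are set out in `C(c1ccc2c([n+](on2)[O-])c1)Oc1ccccc1[CH:8]=[O:6].CN1C(=C(C)N([C:9]1)C)C.CO>>n1(C)c(C)c([n+]([c:9]1[C@@H:8]([O-:6])c1ccccc1OCc1cc2[n+]([O-])onc2cc1)C)C.CO`. C8 is the carbon of an aldehyde group: it carries O6 and one hydrogen, and it stands on a benzene ring. The neighbouring carbon of that ring bears an ether oxygen, which a methylene group links to a fused bicyclic ring system. The tetramethylimidazolylidene is a five-membered ring. Its C9 lies between two nitrogens, each bearing a methyl group, and the two remaining ring carbons each carry a methyl group as well. The methanol stands unchanged on both sides, and none of its atoms bears a label.

Between the two sides of the drawing, the new bond C8-C9 forms and O6-C8 turns into a single bond. In the product, C8 bears O6, C9, one hydrogen and the benzene ring. In kind, the step is an addition of an N-heterocyclic carbene to an aldehyde, with methanol beside the oxygen.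

For the bonding that comes next, Wiberg bond orders are those of GFN2-xTB. How close do C8 and C9 stand at the transition state, and what bond order do these two atom pairs show there? The calculation places the partners with a C8-C9 distance of 2.19 Å in the transition structure, beside C8-C9 of length 1.54 Å at the end of the path. The bonding in the optimised saddle structure shows a bond order of 0.32 for C8-C9 in the transition state and a bond order of 1.62 for O6-C8.

How large is the barrier, and where does the step finish? In what follows, gas-phase free energy (low modes treated after Grimme, at 298 K and 1 atm) is meant, measured from the minimum at the start of the path; in that minimum the molecules lie together as one complex. The neural network potential OrbMol v2 yielded structures and energies. The potential aims to copy ωB97M-V/def2-TZVPD. Every electronic energy includes a correction from a small network taught on related steps at the potential's target DFT level. The calculation assigns this step an activation barrier of 3.5 kcal/mol. For the step as a whole there is a reaction energy that comes to -9.2 kcal/mol from one end of the path to the other, with the products together as one complex. One conformer and arrangement of the partners was followed, and a lower one is not ruled out. The drawing leaves out a hydrogen bond from a hydroxyl hydrogen of the methanol to O6, present at all three points. One barrier of the step, forward or back, lies near the method's error. The correction enters the electronic energy only, and the thermal terms are the potential's own.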